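The bonds that have to be made and broken can be read from the step as drawn, `COC(=O)C[C:5]#[N+:6][CH-:9]/[CH:8]=[N:1]/C>>COC(=O)C[c:5]1[n:1](C)[cH:8][cH:9][n:6]1`. As drawn, C5-N1 forms and no bond breaks. The reactant is an open chain: C5 carries the side chain with the ester group and is triply bonded to N6; N6 holds the formal positive charge and is joined to C9; C9 holds the formal negative charge and is joined to C8; and C8 is doubly bonded to N1, which carries the methyl group. Closing C5-N1 joins the two ends of that chain. In one way of drawing the product, C8-N1 drops to a single bond and C9-C8 rises to a double bond, while C5-N6 goes from triple to double. The product carries no formal charges. The ring of `COC(=O)Cc1nccn1C` has five atoms.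

The step drawn here, read from left to right, is a ring closure of a C-imidoyl nitrile ylide to an imidazole.

Three questions are open. How high is the barrier of this closure? From which starting point is it counted? And what becomes of the number when the same structures are taken to other levels of theory?

Here the level is ωB97M-V/def2-TZVP//B3LYP-D3(BJ)/def2-SVP in the gas phase, energies are told in electronic energy and a barrier is measured from the reactant at its lowest located minimum, save where something else is named. For the saddle point of this closure, the calculation finds a 0.7 kcal/mol barrier in electronic energy above the reactant at its lowest located minimum at ωB97M-V/def2-TZVP//B3LYP-D3(BJ)/def2-SVP in the gas phase. The minimum at the reactant end of the path is a starting point of its own, and from it the step shows a 0.7 kcal/mol barrier in electronic energy above the minimum at the reactant end of the path at ωB97M-V/def2-TZVP//B3LYP-D3(BJ)/def2-SVP in the gas phase.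

Now the level of theory, with the structures held fixed. One set of structures, the saddle point and the minima on both sides as optimised at B3LYP-D3(BJ)/def2-SVP, gives a barrier in electronic energy above the reactant at its lowest located minimum in the gas phase of 1.1 kcal/mol at B3LYP-D3(BJ)/def2-SVP, 2.7 kcal/mol at B3LYP/6-31G(d), 1.1 kcal/mol at B3LYP-D3(BJ)/6-31G(d), 1.7 kcal/mol at ωB97X-D/def2-TZVP and 0.7 kcal/mol at ωB97M-V/def2-TZVP. Each entry can then be set against the level that supplied the geometries. To begin with, from B3LYP-D3(BJ)/def2-SVP to B3LYP/6-31G(d)//B3LYP-D3(BJ)/def2-SVP the barrier, counted from the reactant at its lowest located minimum, rises by 1.6 kcal/mol; both barriers are in electronic energy in the gas phase. Next, from B3LYP-D3(BJ)/def2-SVP to B3LYP-D3(BJ)/6-31G(d)//B3LYP-D3(BJ)/def2-SVP the barrier, counted from the reactant at its lowest located minimum, moves by 0.0 kcal/mol: the two values count as about the same; both barriers are in electronic energy in the gas phase. And from B3LYP-D3(BJ)/def2-SVP to ωB97X-D/def2-TZVP//B3LYP-D3(BJ)/def2-SVP the barrier, counted from the reactant at its lowest located minimum, moves by 0.6 kcal/mol: the two values count as about the same; both barriers are in electronic energy in the gas phase.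

Where does the step lead? The closure has a reaction energy that comes to -61.3 kcal/mol in electronic energy between the minima at the two ends of the path at B3LYP-D3(BJ)/def2-SVP in the gas phase. It also has a reaction energy that comes to -68.4 kcal/mol in electronic energy between the minima at the two ends of the path at ωB97M-V/def2-TZVP//B3LYP-D3(BJ)/def2-SVP in the gas phase.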